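The bonds to be made and broken, named by their atom labels, are read from this scheme: `CC[N-:8]/[N+:6](C)=[N:5]/C.COC(=O)[CH:4]=[CH2:7]>>CC[N:8]1[N:6](C)[N:5](C)[C@@H:4](C(=O)OC)[CH2:7]1`. The step drawn here, read from left to right, is a 1,3-dipolar cycloaddition of an azimine to an alkene. N5-C4 and N8-C7 are the two new bonds on the product side. N5-N6 drops to a single bond, and C4-C7 drops to a single bond. Two molecules stand on the left. The azimine is an open chain of three nitrogens. Its terminal atom N8 carries an ethyl group and the formal negative charge. Its middle atom N6 carries a methyl group and the formal positive charge. Its other terminal atom N5 carries a methyl group and is joined to N6 by the double bond. The alkene is the methyl ester of acrylic acid. Its C4 carries the methoxycarbonyl group and one hydrogen, and its C7 is a methylene end. One molecule stands on the right: a neutral ring of five atoms, three nitrogens in a row and two carbons, in the sequence N8, N6, N5, C4, C7. C4 is a stereocentre in the drawn product, with the methoxycarbonyl group and its hydrogen outside the ring. Each reaction energy is taken between the separate, relaxed molecules of the two sides; both levels are run on one set of geometries, from B3LYP-D3(BJ)/def2-SVP; all energies are electronic energies in the gas phase. For this step the calculation gives a reaction energy of -18.8 kcal/mol at B3LYP/def2-SVP and of -28.3 kcal/mol at B3LYP-D3(BJ)/def2-SVP: the reaction energy shifts by -9.5 kcal/mol. For this class (232 counted steps), the shift has its median at -9.4 kcal/mol; -10.9 kcal/mol to -7.8 kcal/mol holds eight of ten; this step, one of those counted, lies inside that span. Given a further step of the class, the class's rule gives that step's reaction energy at B3LYP-D3(BJ)/def2-SVP as the one at B3LYP/def2-SVP less 9.4 kcal/mol, give or take 1.6 kcal/mol (how far that span reaches from its median); that margin is on the change of level alone. Applied to this step, the rule turns -18.8 kcal/mol into -28.2 kcal/mol (less 9.4 kcal/mol), where B3LYP-D3(BJ)/def2-SVP gives -28.3 kcal/mol; the two values lie 0.1 kcal/mol apart, inside the margin.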